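A: The bond to make in `Cc1cc(C(C)C)c[n:5][c:8]1[N:3]=[N+:4]=[N-:6]>>Cc1cc(C(C)C)c[n:5]2[c:8]1[n:3][n:4][n:6]2` is N5-N6, and the drawing shows no bond that breaks.

B: Which atoms are those?

A: N5 is the nitrogen of the six-membered ring, and it is bonded to C8. C8 carries the azide chain N3, N4, N6, with a formal plus charge on N4 and a formal minus charge on N6. The methyl group stands on the ring carbon next to C8.

B: What does the new bond close?

A: Walk round the drawn product: N5, C8, N3, N4, N6, and back to N5. That is a five-membered ring, and it shares the atoms N5 and C8 with the six-membered ring. The product as drawn carries no formal charges.

A: As drawn, from left to right, this step is an azide-tetrazole ring closure.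

B: Then what is open? How high is the barrier on the way to that ring? What is the reaction energy? And how far do these numbers differ from level to level?

A: The saddle point and the minima on both sides were optimised at B3LYP-D3(BJ)/def2-SVP. Every other level is a single point on those structures.

B: Start with the level of the optimisation, then.

A: We start from the setting, unless another is named: electronic energy, B3LYP-D3(BJ)/def2-SVP, the gas phase, with a barrier measured from the reactant at its lowest located minimum. The calculation finds a barrier that comes to 19.6 kcal/mol in electronic energy above the reactant at its lowest located minimum at B3LYP-D3(BJ)/def2-SVP in the gas phase.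

B: And the energy of the step from end to end?

A: The step comes with a reaction energy of -0.4 kcal/mol in electronic energy between the reactant and the product, each at its lowest located minimum at B3LYP-D3(BJ)/def2-SVP in the gas phase.

B: Now the single points, one level after another. What is the barrier at the first of them?

A: The path now has a barrier that comes to 21.0 kcal/mol in electronic energy above the reactant at its lowest located minimum at ωB97X-D/def2-SVP//B3LYP-D3(BJ)/def2-SVP in the gas phase. The step carries a reaction energy of -4.8 kcal/mol in electronic energy between the reactant and the product, each at its lowest located minimum at ωB97X-D/def2-SVP//B3LYP-D3(BJ)/def2-SVP in the gas phase.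

B: What is the shift in the barrier against the level of the optimisation?

A: Going from B3LYP-D3(BJ)/def2-SVP to ωB97X-D/def2-SVP//B3LYP-D3(BJ)/def2-SVP, in electronic energy in the gas phase, raises the barrier, counted from the reactant at its lowest located minimum, by 1.4 kcal/mol.

B: Then the second single point. What stands there for the barrier and for the step from end to end?

A: Computed on those structures, the path has a barrier that comes to 19.3 kcal/mol in electronic energy above the reactant at its lowest located minimum at ωB97M-V/def2-TZVP//B3LYP-D3(BJ)/def2-SVP in the gas phase. For the step there is a reaction energy of -6.5 kcal/mol in electronic energy between the reactant and the product, each at its lowest located minimum at ωB97M-V/def2-TZVP//B3LYP-D3(BJ)/def2-SVP in the gas phase.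

B: And the shift in the barrier this time?

A: Going from B3LYP-D3(BJ)/def2-SVP to ωB97M-V/def2-TZVP//B3LYP-D3(BJ)/def2-SVP, in electronic energy in the gas phase, moves the barrier, counted from the reactant at its lowest located minimum, by 0.3 kcal/mol: the two values count as about the same.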